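`CC[C@@H:9](C(F)(F)F)[C:1](=O)[CH:6]=[N+:2]=[N-:8]>>CC[C@@H:9](C(F)(F)F)[CH:6]=[C:1]=O.[N:2]#[N:8]`

`CC[C@@H:9](CC#N)[C:1](=O)[CH:6]=[N+:2]=[N-:8]>>CC[C@@H:9](CC#N)[CH:6]=[C:1]=O.[N:2]#[N:8]`

The two reactions shown share their class: either one, taken from left to right as drawn, is a Wolff rearrangement.

The trifluoromethyl member and the cyanomethyl member share one labelled chain: C9 is bonded to the carbonyl carbon C1, C1 is bonded to C6, and C6 carries the diazo unit of N2 and N8. The left-hand side of each member is a single molecule, a diazo ketone. The right-hand side of each member is two molecules: a ketene, whose C6 and C1 end in the carbonyl oxygen, and a dinitrogen molecule built from N2 and N8. In both members, C9-C6 forms. C9-C1 breaks, and C6-N2 breaks. C1-C6 rises to a double bond. N2-N8 is drawn double on the left-hand side and triple on the right-hand side. The one changed group stands on C9: a trifluoromethyl group in the trifluoromethyl member and a cyanomethyl group in the cyanomethyl member. In the cyanomethyl group, a methylene carbon joins C9 to the cyano group; in the trifluoromethyl group, the carbon bearing three fluorines is bonded to C9. On both sides the group therefore sits directly on an atom whose bonds change, with C9 bonded to C1 on the left-hand side and to C6 on the right-hand side.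

Reactants and products keep the structures optimised at B3LYP-D3(BJ)/def2-SVP, at whichever level their energy is computed; what is compared throughout is the electronic reaction energy in the gas phase; a reaction energy is, for both members, the difference between the separate, relaxed molecules of the two sides, left-hand side subtracted from right-hand side; lower means further towards the negative; at 1.0 kcal/mol or less apart, two reaction energies are too close to call.

The trifluoromethyl member has a reaction energy of -23.2 kcal/mol at B3LYP-D3(BJ)/def2-SVP, the cyanomethyl member one of -22.0 kcal/mol; the two differ by 1.2 kcal/mol, with the trifluoromethyl member the lower.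

For the reaction energy at ωB97M-V/def2-TZVP the calculation returns -35.0 kcal/mol for the trifluoromethyl member and -33.0 kcal/mol for the cyanomethyl member: a difference of 2.0 kcal/mol, and the trifluoromethyl member lies lower.

The difference, the cyanomethyl member's reaction energy less the trifluoromethyl member's, is itself a reaction energy: that of a formal exchange, the cyanomethyl member's reaction run forwards and the trifluoromethyl member's run backwards.

The shifts from B3LYP-D3(BJ)/def2-SVP to ωB97M-V/def2-TZVP are -11.8 kcal/mol (the trifluoromethyl member) and -11.0 kcal/mol (the cyanomethyl member); the difference reads +1.2 kcal/mol at B3LYP-D3(BJ)/def2-SVP and +2.0 kcal/mol at ωB97M-V/def2-TZVP and so changes by 0.8 kcal/mol.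

The count for this class covers 135 pairs built from 108 reactions: the median shift of a reaction energy is 11.5 kcal/mol in size, the median change of a difference 0.3 kcal/mol; eight in ten differences change by 0.9 kcal/mol or less; 63 pairs can be ranked at B3LYP-D3(BJ)/def2-SVP, and at ωB97M-V/def2-TZVP the ranking is unchanged in 55, reversed in none and lost, as too close, in 8; this pair is part of that count.

Looking ahead to the next pair of this class, the difference at B3LYP-D3(BJ)/def2-SVP serves as the estimate at ωB97M-V/def2-TZVP, to within 0.9 kcal/mol eight times out of ten; the lower member stays the lower in 55 of 63 pairs that can be ranked; for a single reaction energy the median shift is 11.5 kcal/mol, two times the difference's 0.3 kcal/mol or more; the counts compare one setting with the other and give no verdict on either level.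

For this pair the rule is off by 0.8 kcal/mol, a miss within the 0.9 kcal/mol that covers eight pairs in ten; the ranking is the same both times: the trifluoromethyl member lies lower at B3LYP-D3(BJ)/def2-SVP and at ωB97M-V/def2-TZVP.

How often such an estimate holds was counted on some computed cases of the class; for further cases it may hold less often.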